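`CO/[CH:2]=[CH:8]/[CH:7]=[CH2:5].O=C1OC[CH:1]=[CH:4]1>>CO[C@@H:2]1[CH:8]=[CH:7][CH2:5][C@@H:4]2C(=O)OC[C@H:1]12`

`C/[CH:2]=[CH:8]/[CH:7]=[CH2:5].O=C1OC[CH:1]=[CH:4]1>>C[C@H:2]1[CH:8]=[CH:7][CH2:5][C@H:4]2C(=O)OC[C@@H:1]12`

As drawn, from left to right, either reaction is a Diels-Alder reaction.

The single change between the two structures is the group on C2: the methoxy member carries a methoxy group there, joined through its oxygen, and the methyl member carries a methyl group. Each diene is an open four-carbon chain running C2, C8, C7, C5, with double bonds at C8-C2 and C5-C7 and a plain methylene end at C5. The partner is the same molecule in both reactions, a five-membered unsaturated lactone. Its ring double bond is C4-C1, with C4 joined to the carbonyl carbon and C1 joined to the ring methylene beside the ring oxygen. Two bonds form: C5-C4 and C2-C1. C4-C1 drops to a single bond, as do C5-C7 and C8-C2, and C7-C8 rises to a double bond. No bond breaks outright. The changed group sits on a reacting atom: C2 is one end of the new bond C2-C1. Each product is a bicycle: a new six-membered ring of C2, C8, C7, C5, C4 and C1, with its double bond at C7-C8, fused along C4-C1 to the intact lactone. The methoxy or methyl group stays on C2, now a ring carbon next to the fusion atom C1.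

No structure is optimised anew in the solvent model: the geometries are the gas-phase ones; a barrier means, for both members, the height above the separated molecules; the kind of energy and the level stay the same throughout: electronic energy, at B3LYP-D3(BJ)/def2-SVP; which barrier is the lower is said only for gaps over 1.0 kcal/mol.

For the methoxy member the barrier in the gas phase is 15.5 kcal/mol, for the methyl member it is 13.4 kcal/mol: the two lie 2.1 kcal/mol apart, and the methyl member has the lower barrier.

In a conductor-like polarizable continuum model of acetonitrile the calculation gives 16.6 kcal/mol for the methoxy member and 13.9 kcal/mol for the methyl member; between the two lies a gap of 2.7 kcal/mol, the methyl member being the lower.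

Set against the gas phase, the conductor-like model of acetonitrile moves the methoxy member's barrier by +1.1 kcal/mol and the methyl member's by +0.5 kcal/mol; the gap, the methyl member's barrier less the methoxy member's, goes from -2.1 kcal/mol to -2.7 kcal/mol: a move of 0.6 kcal/mol.

Taking the counted pairs of the class together, 3,459 pairs of 3,704 reactions, the sizes of the moves have these medians: 0.8 kcal/mol for a barrier, 0.4 kcal/mol for a gap; for eight of ten gaps the move is 1.0 kcal/mol or less; among the 2,014 pairs with a called gap in the gas phase the order is the same in the conductor-like model of acetonitrile for 1,714, the other way round for 3 and too close to call for 297; the count takes in this pair too.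

Turning to a further pair of the class, the gap in the conductor-like model of acetonitrile is usually found within 1.0 kcal/mol of the gap in the gas phase; against a gap's 0.4 kcal/mol, a barrier's own median move is 0.8 kcal/mol: twice as much or more; these numbers are on the change of medium alone, not on how true the continuum model is.

Worked on this pair: a move of 0.6 kcal/mol, within the allowance of 1.0 kcal/mol; the methyl member has the lower barrier in the gas phase and in the conductor-like model of acetonitrile alike: the order holds.

How often such an estimate holds was counted on some computed cases of the class; for further cases it may hold less often.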